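The cyclopropyl member: `C[c:1]1[n:3][n:9][cH:2][n:10][n:4]1.C1CC1[CH:8]=[CH2:11]>>C[C@@:1]12[N:3]=[N:9][C@@H:2]([N:10]=[N:4]1)[CH2:11][C@H:8]2C1CC1`

The hydrogen member: `C[c:1]1[n:3][n:9][cH:2][n:10][n:4]1.[CH2:8]=[CH2:11]>>C[C@@:1]12[N:3]=[N:9][C@@H:2]([N:10]=[N:4]1)[CH2:11][CH2:8]2`

As drawn, from left to right, either reaction is a Diels-Alder reaction of an azine with an alkene or allene.

One group separates the two structures: on C8 of the alkene, the cyclopropyl member carries a cyclopropyl ring where the hydrogen member carries a hydrogen. This group sits directly on an atom that gains a bond. The alkene of the cyclopropyl member is vinylcyclopropane, and that of the hydrogen member is ethene; C11 is a methylene end in each. The azine, common to both members, is a tetrazine: a six-membered ring of four nitrogens and two carbons, with a methyl group on one carbon and a hydrogen on the other. The ring runs C1, N3, N9, C2, N10, N4, and the methyl group stands on C1. In both reactions two bonds form, C1-C8 and C2-C11, and the alkene adds across the two ring carbons. C8-C11 drops to a single bond. C1-N3, C1-N4, N9-C2 and N10-C2 drop to single bonds, while N3-N9 and N4-N10 rise to double bonds. Each product is bicyclic: C1 and C2 are its bridgeheads, joined by three two-atom bridges, N3-N9, N4-N10 and C8-C11. The product of the cyclopropyl member bears the cyclopropyl ring on C8.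

All barriers here are electronic energies from one level, B3LYP-D3(BJ)/def2-SVP; no lower barrier is named where the two lie within 1.0 kcal/mol; the zero of both barriers is the separated molecules; one set of geometries, from the gas phase, serves both media. The cyclopropyl member comes to a barrier of 10.0 kcal/mol in the gas phase, the hydrogen member to one of 8.6 kcal/mol: the two lie 1.4 kcal/mol apart, and the hydrogen member has the lower barrier. The cyclopropyl member's barrier stands at 9.1 kcal/mol and the hydrogen member's at 7.6 kcal/mol in a conductor-like polarizable continuum model of acetonitrile; the gap is 1.5 kcal/mol, and the lower barrier is the hydrogen member's. Set against the gas phase, the conductor-like model of acetonitrile moves the cyclopropyl member's barrier by -0.9 kcal/mol and the hydrogen member's by -1.0 kcal/mol; taken as the hydrogen member's barrier less the cyclopropyl member's, the gap is -1.4 kcal/mol in the gas phase and -1.5 kcal/mol in the conductor-like model of acetonitrile, a move of 0.1 kcal/mol. Among 406 counted pairs that 314 reactions of the class form, a single barrier moves by a median of 1.1 kcal/mol, the gap of a pair by a median of 0.7 kcal/mol, signs left aside; eight of ten gaps keep within 1.4 kcal/mol; of the 254 pairs whose gap is called in the gas phase, the order is kept in the conductor-like model of acetonitrile by 192, turned round by 5 and too close to call for 57; this pair is among those counted. If a further pair of this class is in question, the gap in the conductor-like model of acetonitrile is estimated as the gap in the gas phase, plus or minus 1.4 kcal/mol in eight cases of ten; a single barrier moves further, though by less than twice as much: 1.1 kcal/mol in the median against 0.7 kcal/mol; these numbers leave aside how near the continuum model comes to the truth. For this pair the gap's move is 0.1 kcal/mol: within the 1.4 kcal/mol of eight in ten; and the order stands: the lower barrier is the hydrogen member's in the gas phase and in the conductor-like model of acetonitrile.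

How often such an estimate holds was counted on some computed cases of the class; for further cases it may hold less often.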